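The groups on the reacting atoms can be read off the drawing: `[CH3:8][OH:3].C[C@H](C(F)(F)F)[CH:4]=[O:1]>>[CH2:8]=[O:3].C[C@H](C(F)(F)F)[CH2:4][OH:1]`. As drawn, from left to right, this step is an uncatalysed transfer of two hydrogens from an alcohol to a carbonyl group. The alcohol is methanol, `[CH3:8][OH:3]`. Its one carbon, C8, carries three hydrogens, one of them named H8, and its oxygen, O3, carries H3. These hydrogens are all that sit on the two atoms beyond the C8-O3 link itself. The carbonyl partner is an aldehyde, `C[C@@H]([CH:4]=[O:1])C(F)(F)F`. Its carbonyl carbon, C4, carries one hydrogen and is double-bonded to O1, and O1 carries no hydrogen. The remaining bond at C4 leads to the neighbouring carbon, a stereocentre, which bears a methyl group, a trifluoromethyl group and one hydrogen. The three fluorines all sit on one carbon, and that carbon is joined to the stereocentre, not to C4.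

Between the named atoms, the changes are these. H8 passes from carbon to carbon: the H8-C8 bond breaks and the H8-C4 bond forms. H3 passes from oxygen to oxygen: the O3-H3 bond breaks and the H3-O1 bond forms. C8-O3 rises to a double bond, and C4-O1 drops to a single bond. No carbon-carbon bond forms or breaks, and no bond at the stereocentre is among those that change. On the right stand formaldehyde, `[CH2:8]=[O:3]`, whose C8 now bears two hydrogens and whose O3 bears none, and the new alcohol, `C[C@@H]([CH2:4][OH:1])C(F)(F)F`, whose C4 bears two hydrogens and whose O1 bears the former H3.

The geometries come from B3LYP-D3(BJ)/def2-SVP; the barriers, electronic energies in the gas phase, count from the separated molecules. 19.6 kcal/mol at B3LYP-D3(BJ)/def2-SVP, 25.2 kcal/mol at B3LYP-D3(BJ)/def2-TZVP: this step's barrier moves by +5.6 kcal/mol between the two. Its class, 123 steps computed alike, has a median of +5.5 kcal/mol for that change, with eight of ten from +4.4 kcal/mol to +6.3 kcal/mol: this step lies inside that span. Add the class's median to a barrier at B3LYP-D3(BJ)/def2-SVP: in eight of ten or more of these steps the sum lay within 1.1 kcal/mol of the barrier at B3LYP-D3(BJ)/def2-TZVP; on a next step of the class allow for as much. For this step too the sum came within the allowance: 25.1 kcal/mol, 0.1 kcal/mol from its barrier at B3LYP-D3(BJ)/def2-TZVP; without the median added the miss is 5.6 kcal/mol; this step is one of the 123 steps counted.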